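`O=[c:2]1[o:6][n:9][c:4](-[c:8]2cccc(C3OCCO3)c2)[o:7]1`

An aryl group sits on C4 and a carbonyl oxygen on C2 of the ring that reacts in `O=[c:2]1[o:6][n:9][c:4](-[c:8]2cccc(C3OCCO3)c2)[o:7]1>>O=[C:2]=[O:6].c1cc(C2OCCO2)c[c:8]([N:9]=[C:4]=[O:7])c1`. As drawn, from left to right, this step is a loss of carbon dioxide from a dioxazolone to an isocyanate (the Lossen type). The reactant `O=[c:2]1[o:6][n:9][c:4](-[c:8]2cccc(C3OCCO3)c2)[o:7]1` is a five-membered heterocycle whose ring runs C2, O6, N9, C4, O7 and back to C2. C2 is a carbonyl carbon held between the two ring oxygens, O6 and O7, and its third oxygen stands outside the ring. C4 is joined to N9 by the one carbon-nitrogen double bond of the ring, to O7 by a single bond, and to C8 of the benzene ring. O6 is bonded to N9, so the ring holds a nitrogen-oxygen single bond, and N9 carries no substituent outside the ring. The benzene ring bears a second group, a dioxolane ring, meta to C8. That group carries no labelled atom. Three bonds break: C8-C4, N9-O6 and C2-O7. One bond forms: C8-N9. The five-membered ring opens at N9-O6 and at C2-O7 and comes apart into two molecules. C2 and O6 leave as `O=[C:2]=[O:6]`, in which C2 keeps its carbonyl oxygen and O6-C2 rises to a double bond. The other product, `[O:7]=[C:4]=[N:9][c:8]1cccc(C2OCCO2)c1`, has the aryl group on N9: the new bond C8-N9 ties N9 to the benzene ring, C4-O7 rises to a double bond, and C4 now bears N9 and O7 alone. Counted from the reactant at its lowest located minimum: electronic energies, gas phase, geometries from B3LYP-D3(BJ)/def2-SVP throughout. This step's barrier is 42.0 kcal/mol at B3LYP-D3(BJ)/def2-SVP and 37.5 kcal/mol at B3LYP-D3(BJ)/def2-TZVP: it moves by -4.5 kcal/mol. Of its class 132 steps are computed alike: for them that move has a median of -3.9 kcal/mol, and eight of ten lie between -4.5 kcal/mol and -3.1 kcal/mol: this step lies at the lower edge of that span. For a next step of this class computed alike: add the class's median to the barrier at B3LYP-D3(BJ)/def2-SVP and allow for 0.8 kcal/mol: so near the sum came to the barrier at B3LYP-D3(BJ)/def2-TZVP in eight of ten or more of these steps. For this step too the sum came within the allowance: 38.1 kcal/mol, 0.6 kcal/mol from its barrier at B3LYP-D3(BJ)/def2-TZVP. This step's barrier is better taken from ωB97M-V/def2-TZVP, which on the same geometries gives 44.9 kcal/mol.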